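How does a nitrile oxide add across the carbon-carbon double bond of this unsaturated aldehyde, and how high is the barrier?

Let us begin with the ring of five atoms in which the bonds change at the transition state, and for that we need the reaction as drawn: `C[C:4]#[N+:1][O-:9].CC/[CH:3]=[CH:5]/C=O>>CC[C@H:3]1[C:4](C)=[N:1][O:9][C@@H:5]1C=O`. Take the two partners one at a time. In `C[C:4]#[N+:1][O-:9]` a methyl group stands on C4, C4 is triply bonded to N1, and N1 carries O9; N1 bears the formal positive charge and O9 the formal negative one. In `CC/[CH:3]=[CH:5]/C=O` an ethyl group stands on C3, a formyl group stands on C5, and C3 and C5 share a double bond. Now count around: C4, N1 and O9 stand in a row of three atoms, and C3 and C5 are the pair that joins its ends. C4 meets C3, and O9 meets C5. The new bond C4-C3 closes one side, and the new bond O9-C5 closes the other. In the same step, C3-C5 drops to a single bond and C4-N1 drops to a double bond. Two bonds form here, and none is drawn as breaking. Both formal charges are gone in the product `CC[C@H:3]1[C:4](C)=[N:1][O:9][C@@H:5]1C=O`, where C4 and N1 share a double bond and the chain N1, O9, C5, C3, C4 closes a five-membered ring.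

That much the drawings tell us; the height of the barrier takes a calculation.

No structure was relaxed in a solvent: each number there rests on single points at the gas-phase geometries and is set against the gas phase; energies are electronic, at B3LYP-D3(BJ)/def2-SVP, the barrier counted from the complex of the two partners; 0.5 kcal/mol or less counts as about the same. For this addition the calculation finds a barrier of 13.8 kcal/mol in the gas phase. C3 still carries its ethyl group and C5 its formyl group in the product. With the conductor-like model, acetonitrile lowers the barrier by 0.7 kcal/mol; toluene lowers it by 0.3 kcal/mol: the second counts as about the same as in the gas phase. C4 keeps its methyl group in the ring as drawn. With SMD, acetonitrile lowers the barrier by 0.5 kcal/mol; toluene raises it by 0.3 kcal/mol: both count as about the same as in the gas phase. Between the conductor-like model and SMD the barrier differs most for toluene: by 0.6 kcal/mol, SMD's being the higher. Charges are IAO charges. The labelled atoms are C3 and C5 of the former double bond, C4 and N1 of the former triple bond, and O9 on N1: C4-C3 and O9-C5 form, C3-C5 drops to a single bond, C4-N1 drops to a double bond, and N1-O9 is drawn single on both sides. Signs aside, the labelled atoms bear about as much charge at the transition state as at the reactant end of the path. Take 100 steps computed alike whose labelled atoms bear about as much charge, signs aside, at the transition state: acetonitrile in the conductor-like model lowers the barrier in 51 of them, leaves it about the same in 33 and raises it in 16; this step is among the 51 with the lower barrier; in SMD acetonitrile leaves this step's barrier about the same.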